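The drawn structures come first: `CCONC(=O)C1=CC[C@@H](NC(=O)c2ccc(-[c:6]3[n:8][n:1][c:2](C)[n:7][n:3]3)cc2)C1.C1C[C@@H]2C[C@H]1[CH:9]=[CH:11]2>>CCONC(=O)C1=CC[C@@H](NC(=O)c2ccc([C@:6]34[N:8]=[N:1][C@:2](C)([N:7]=[N:3]3)[C@H:11]3[C@@H]5CC[C@@H](C5)[C@@H:9]43)cc2)C1`. The substrate holds a tetrazine ring, with a methyl group on C2 and an aryl ring on C6. The norbornene offers its double bond, C9-C11. The far end of the substrate, an ethoxy amide on a cyclopentene ring joined through a second amide to the benzene ring, is drawn the same on both sides.

What changes on the right-hand side? C6-C9 and C2-C11 form, and C6 and C2 each carry four bonds in the product. C9-C11 falls to a single bond, and so do C6-N8, C6-N3, N1-C2 and C2-N7. N8-N1 and N7-N3 rise to double bonds. In kind, the step is a cycloaddition of an alkene to a tetrazine, as far as the bicycle that still holds nitrogen.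

How high should the barrier be? The forecaster was shown the drawings, the changing bonds, the method and what was asked, but no number. It reasoned that the low-lying empty orbital of the tetrazine would favour the reaction. The forecaster judged that the norbornene was not electron-rich. It thought the methyl and aryl groups would activate the tetrazine only weakly. The forecaster also expected the barrier to include the loss of the contacts holding the two partners together.

Which new bond should be the shorter one at the transition state? The forecaster expected only a small asymmetry. It reasoned that C2 carried just the compact methyl group. It thought the aryl ring on C6 would prefer to stay conjugated with the tetrazine and would lose that overlap as C6 pyramidalized. The forecaster also argued that attack at C2 would leave the developing charge stabilized by the aryl group. So the forecaster expected C2-C11 to run slightly ahead of C6-C9.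

What does the calculation say? A neural network potential named OrbMol v2 produced the energies and coordinates. The potential stands in for ωB97M-V with def2-TZVPD. A small network taught on like steps at the potential's target DFT level corrected geometries and energies alike. Counting starts at the complex of both partners, in gas-phase electronic energy.

How much energy does the drawn step release or demand overall? The computation returns a -21.6 kcal/mol reaction energy between the two end minima.

And how high is the climb? The step needs a 15.5 kcal/mol barrier. The blind forecast of 14.0 kcal/mol for the barrier proved 1.5 kcal/mol too low. Just one starting conformer and arrangement of the partners was followed.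

How far have the bonds changed at the transition state? GFN2-xTB yielded charges and Wiberg bond orders. The two new bonds have a bond order of 0.26 for C6-C9 at the saddle point and a bond order of 0.30 for C2-C11. The alkene carbons show a bond order of 1.52 for C9-C11. Around C6 come a bond order of 1.26 for C6-N8 and a bond order of 1.22 for C6-N3. Around C2 come a bond order of 1.25 for N1-C2 and a bond order of 1.22 for C2-N7. The two nitrogen pairs show a bond order of 1.51 for N8-N1 and a bond order of 1.56 for N7-N3.

What remains is the distances. The two new bonds come to a C6-C9 distance of 1.56 Å at the path's product end and a C2-C11 distance of 1.55 Å in the path's last minimum. Next comes a C6-C9 distance of 2.20 Å in the transition structure. The forecast of 2.30 Å for C6-C9 lay 0.10 Å too long. As for the other new bond, C2-C11 at the saddle point, 2.14 Å, is shorter than C6-C9, 2.20 Å. The blind guess of 2.20 Å for C2-C11 at the saddle point proved 0.06 Å too long.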